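`C1COC([C:9](=[O:6])[SiH3:2])O1`

Let us look at what is on the board. C9 is the carbonyl carbon, doubly bonded to O6, and it carries two neighbours: a silyl group through Si2 and a ring carbon that bears two ring oxygens. The ring itself is five-membered and holds those two oxygens with two methylene carbons. Here is the step as drawn: `C1COC([C:9](=[O:6])[SiH3:2])O1>>C1COC([C:9][O:6][SiH3:2])O1`. On the right Si2 sits on O6, and C9 has two bonds left, one to O6 and one to the ring carbon. So Si2-O6 forms, Si2-C9 breaks, and C9-O6 drops to a single bond. The step drawn here, read from left to right, is a 1,2-shift of silicon from carbon to oxygen in an acylsilane.

What would one expect from these structures? The forecaster reasoned that a divalent carbon should lie well above a carbonyl compound. It reasoned that the transition state should therefore resemble the product, with Si2-C9 largely broken and Si2-O6 largely made. The forecaster argued that silicon would readily accept extra coordination, so the oxygen lone pair should begin bonding to Si2 early. Si2-O6 was expected to change before Si2-C9. The forecaster pictured one concerted migration with no intermediate, so the path should run in one stage. The forecaster judged that the cost of forming the divalent carbon should set a lower limit on the barrier, and that the barrier would be demanding but thermally accessible.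

Now we walk along the path. Unless something else is named, an energy here is an electronic energy at B3LYP-D3(BJ)/def2-SVP in the gas phase, and a barrier is counted from the minimum at the reactant end of the path. Bond orders are Wiberg bond orders in the IAO basis. We keep our eyes on Si2 and its bonds to O6 and C9. At 25% of the stretch of the path in which the bonds change the electronic energy at B3LYP-D3(BJ)/def2-SVP in the gas phase is 39.9 kcal/mol above the minimum at the reactant end of the path, with Si2-O6 at 1.91 Å (bond order 0.34), Si2-C9 at 1.98 Å (0.61).

Where does the transition state lie? The transition state comes at 36% of the stretch of the path in which the bonds change. The blind forecast that the transition state would be late does not hold: the two forming and breaking bonds have made 53% of their change in bond order at the transition state, on average: by that measure (under 40% early, over 60% late) it is central; where it lies on the way, in per cent of the stretch, is another measure.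

Do the two bonds at silicon change together or one after the other? Si2-O6 reaches half of its change at 29% of the stretch of the path in which the bonds change, and Si2-C9 reaches half of its change at 38% of that stretch. On that sequence, the blind forecast that Si2-O6 would change before Si2-C9 along the path has the numbers leaning in its favour: they put Si2-O6 ahead, though not by enough on every measure for a firm call.

How high is the saddle point? Our calculation gives a 33.1 kcal/mol barrier in electronic energy above the minimum at the reactant end of the path at ωB97M-V/def2-TZVP//B3LYP-D3(BJ)/def2-SVP in the gas phase. Beside it we set a 40.3 kcal/mol barrier in electronic energy above the minimum at the reactant end of the path at B3LYP-D3(BJ)/def2-SVP in the gas phase. The blind forecast of 31.0 kcal/mol for the barrier in electronic energy above the minimum at the reactant end of the path at B3LYP-D3(BJ)/def2-SVP in the gas phase came out 9.3 kcal/mol too low.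

Back on the path, we look at Si2-C9 and Si2-O6 again. At 74% of the stretch of the path in which the bonds change the electronic energy at B3LYP-D3(BJ)/def2-SVP in the gas phase is 38.3 kcal/mol above the minimum at the reactant end of the path, with Si2-O6 at 1.76 Å (bond order 0.60), Si2-C9 at 2.30 Å (0.21). At 74% of that stretch the path is not yet at its end: the energy there lies 2.0 kcal/mol above the minimum at the product end of the path. The step as a whole carries a 36.3 kcal/mol reaction energy in electronic energy between the minima at the two ends of the path at B3LYP-D3(BJ)/def2-SVP in the gas phase. The blind forecast that the path would run in one stage holds: the path runs in one stage. On the same geometries the more reliable ωB97M-V/def2-TZVP gives this step a reaction energy of +29.3 kcal/mol.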